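A: Start from the drawn reactant, `C/C(=C\N)CC(N)=O`, with labels `C/[C:8](C[C:2](=O)[NH2:1])=[CH:7]\N`. C8 bears a methyl group and a methylene group, and that methylene group leads on to C2. C2 is the carbon of a primary amide, joined to an oxygen atom and to N1. C7 is doubly bonded to C8 and bears an amino group of its own.

B: And the product?

A: It is `C[C:8]1([CH:7](N)[NH2:1])C[C:2]1=O`. C2-C8 forms, so C2, C8 and the methylene carbon between them make a ring of three atoms. N1-C7 forms and C2-N1 breaks, so the nitrogen moves from the amide carbon to C7. C7 then bears two amino groups. C8-C7 drops to a single bond.

B: The reacting atoms C2, N1, C7 and C8 make a ring of four atoms at the transition state. What would one expect from the structures alone?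

A: The forecaster reasoned that C8 would attack C2 as the only electrophile at hand. It reasoned that this would make C7 electrophilic. The forecaster thought that N1 could detach only once C2 had become tetrahedral, and that N1 would then be steered to C7. It therefore expected ring closure and then nitrogen migration as two stages over one saddle.

B: And the height and place of that saddle?

A: The forecaster argued that the product would have nothing to repay what it gives up. It expected a strongly uphill step with a late transition state. The barrier should, in the forecaster's view, combine the making of the small ring, the sacrifice of the amide and the passage of nitrogen through a tight bridge.

B: Then set the conventions, please.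

A: For the energies, barriers are counted from the minimum at the reactant end of the path; unless something else is named they are given in electronic energy, in the gas phase, at B3LYP-D3(BJ)/def2-SVP. For the bonds, bond orders are Wiberg bond orders in the IAO basis.

B: Where does the top of the path lie, and how do the three bonds stand there?

A: The calculation gives the top as follows: at 59% of the stretch of the path in which the bonds change the electronic energy at B3LYP-D3(BJ)/def2-SVP in the gas phase is 71.9 kcal/mol above the minimum at the reactant end of the path, with C2-C8 at 1.72 Å (bond order 0.58), N1-C7 at 1.83 Å (0.55), C2-N1 at 1.56 Å (0.78).

B: So what is the barrier?

A: The calculation gives a 71.9 kcal/mol barrier in electronic energy above the minimum at the reactant end of the path at B3LYP-D3(BJ)/def2-SVP in the gas phase. With the second functional on the same geometry it gives a 71.9 kcal/mol barrier in electronic energy above the minimum at the reactant end of the path at ωB97M-V/def2-TZVP//B3LYP-D3(BJ)/def2-SVP in the gas phase.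

B: Against the estimate?

A: On the height, the blind forecast of 58.0 kcal/mol for the barrier in electronic energy above the minimum at the reactant end of the path at B3LYP-D3(BJ)/def2-SVP in the gas phase came out 13.9 kcal/mol too low.

B: And the place of the saddle?

A: On that, the blind forecast that the transition state would be late does not hold: judged by how far the bond changes have come, the transition state is central.

B: Now look at the amide nitrogen near the product end. Where does it stand between C2 and C7?

A: By the calculation, at 99% of the stretch of the path in which the bonds change the electronic energy at B3LYP-D3(BJ)/def2-SVP in the gas phase is 52.6 kcal/mol above the minimum at the reactant end of the path, with C2-C8 at 1.50 Å (bond order 0.90), N1-C7 at 1.48 Å (0.97), C2-N1 at 2.30 Å (0.09).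

B: Does the path show two stages?

A: On its shape, the blind forecast that the path would run in two stages does not hold: the path runs in one stage.

B: And the sequence of the two new bonds?

A: On the sequence, the forecast that C2-C8 would change before N1-C7 along the path has the numbers leaning in its favour: they put C2-C8 ahead at the top of the path, though not by enough on every measure for a firm call.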